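The forecaster could see the two drawn structures, the list of bonds that change, the method and the medium. It could see no length, no bond order and no energy from the calculation.

The structures are these. The reactant is `C[C:4]1([OH:7])C([CH:9]=[O:6])[C:1]1(C)C`, the product `C[C:4](C1[CH:9]([OH:6])[C:1]1(C)C)=[O:7]`. In the reactant C4 carries a methyl group and the hydroxyl group O7-H7, and it is bonded to C1, the ring carbon with two methyl groups. The aldehyde carbon C9, double bonded to O6, hangs on the ring carbon that sits between C4 and C1. Between the two drawings C4-C1 breaks and O7-H7 breaks, while C1-C9 forms and O6-H7 forms. C4-O7 rises to a double bond, and C9-O6 drops to a single bond. So a hydroxy aldehyde becomes a hydroxy ketone. The six reacting atoms C1, C4, O7, H7, O6 and C9 form a ring at the transition state.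

The forecaster reasoned that a closed ring of six atoms lets the electron pair of the breaking carbon-carbon bond feed the new one while the hydrogen changes oxygens, so that no charge would have to build up completely. It expected the barrier to be of the kind that an unassisted cleavage of this type shows, since no acid, base or solvent helps. It thought that the weak bond at the carbon with two methyl groups and the nearness of the aldehyde should take something off that. The forecaster judged that the two sides should differ in energy by a small amount in the product's favour, so that the transition state should sit in the middle. It expected C4-C1 to be stretched beyond an ordinary single bond but not quite gone. The hydrogen should lie roughly between the two oxygens and somewhat nearer to O7, since the forecaster pictured the new carbon-carbon bond as largely unmade when the proton moves.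

Now the calculation, geometry to begin with. The saddle point shows lengths of 2.08 Å for C1-C9 and 1.42 Å for O6-H7 and 2.33 Å for C4-C1 and 1.09 Å for O7-H7 at the transition state. A word on definitions: the bond orders are of Wiberg's kind, in the IAO basis and the charges are IAO charges, at B3LYP-D3(BJ)/def2-SVP on the data set's geometries. On how far the two carbon-carbon bonds have changed: C4-C1 has made 72% of its change in bond order at the transition state, and C1-C9 has made 40% of its change in bond order. For the hydrogen between its two oxygens, O7-H7 and O6-H7 are about equally far along at the transition state. Over all four bonds, on average the four forming and breaking bonds stand at 43% of their change in bond order at the transition state.

Next the energies, and their convention: unless something else is named, an energy here is an electronic energy at B3LYP-D3/TZVP in the gas phase, and a barrier is counted from the reactant as the data set optimised it on its own. Bond orders and charges are ours, at B3LYP-D3(BJ)/def2-SVP on the geometries of the RGD1 data set; the energies are that set's own, at B3LYP-D3/TZVP; the set assigned the saddle point to this reaction with a trained classifier, and it reports no path followed from it at a DFT level. The calculation gives a 38.1 kcal/mol barrier in electronic energy at B3LYP-D3/TZVP in the gas phase (above the reactant as the data set optimised it on its own). For the two sides it gives a reaction energy in electronic energy at B3LYP-D3/TZVP in the gas phase (between the molecules of the two sides, each as the data set optimised it on its own) that comes to -2.1 kcal/mol. The way back has a 40.3 kcal/mol reverse barrier in electronic energy at B3LYP-D3/TZVP in the gas phase (above the product as the data set optimised it on its own).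

That leaves the four items of the forecast. On the height: the blind forecast of 38.0 kcal/mol for the barrier in electronic energy at B3LYP-D3/TZVP in the gas phase (above the reactant as the data set optimised it on its own) came out 0.1 kcal/mol too low, which counts as a hit. On where the saddle point sits: the blind forecast that the transition state would be central holds: the saddle point is central. On the breaking carbon-carbon bond: the blind forecast of 2.15 Å for C4-C1 at the transition state came out 0.18 Å too short. On the new bond from oxygen to hydrogen: the forecast of 1.25 Å for O6-H7 came out 0.17 Å too short.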